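The bonds that have to break in `COC(=O)[C@:6]12[C@@H](C)[C@H](C=O)[C@H:7]([CH:2]=[N:9]1)[N:1]=[N:5]2>>COC(=O)[C:6]1=[N:9][CH:2]=[CH:7][C@@H](C=O)[C@@H]1C.[N:1]#[N:5]` are C6-N5 and N1-C7; no pair of atoms that is unjoined on the left ends up newly bonded on the right. C6 carries the ester group and is joined to N5, N9 and the ring carbon that bears the methyl group. C7 is joined to N1, C2 and the ring carbon that bears the formyl group. Three two-atom links span C6 and C7: N1 and N5, C2 and N9, and the two substituted carbons. Cutting the first link frees N1 and N5 as `[N:1]#[N:5]` and leaves the six-membered ring of `COC(=O)[C:6]1=[N:9][CH:2]=[CH:7][C@@H](C=O)[C@@H]1C`, which holds C6, N9, C2, C7 and the two substituted carbons. The drawing also asks for changes along that ring and in the departing pair: C6-N9 rises to a double bond, C7-C2 rises to a double bond, C2-N9 drops to a single bond, and N5-N1 rises to a triple bond.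

As drawn, from left to right, this step is a retro-Diels-Alder loss of dinitrogen from the bicyclic adduct of an azine and an alkene.

The saddle point and the minima on both sides were optimised at B3LYP-D3(BJ)/def2-SVP, and B3LYP/6-31G(d) and M06-2X/def2-TZVP enter as single points on those structures. What does going from the geometry's own level to each of these do to the barrier? How high is the barrier at each level, and what reaction energy does each give?

Read every energy as electronic energy at B3LYP-D3(BJ)/def2-SVP in the gas phase unless the sentence names something else, and every barrier as measured from the reactant at its lowest located minimum.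

Of the two single points, B3LYP/6-31G(d) comes up first. Set against B3LYP-D3(BJ)/def2-SVP, B3LYP/6-31G(d)//B3LYP-D3(BJ)/def2-SVP moves the barrier, counted from the reactant at its lowest located minimum, by 0.7 kcal/mol, which counts as about the same, both in electronic energy in the gas phase. The other single point is M06-2X/def2-TZVP. Set against B3LYP-D3(BJ)/def2-SVP, M06-2X/def2-TZVP//B3LYP-D3(BJ)/def2-SVP raises the barrier, counted from the reactant at its lowest located minimum, by 2.9 kcal/mol, both in electronic energy in the gas phase.

The barriers themselves come next, beginning with the geometry's own level. One set of structures, the saddle point and the minima on both sides as optimised at B3LYP-D3(BJ)/def2-SVP, gives a barrier in electronic energy above the reactant at its lowest located minimum in the gas phase of 7.0 kcal/mol at B3LYP-D3(BJ)/def2-SVP, 6.3 kcal/mol at B3LYP/6-31G(d) and 9.9 kcal/mol at M06-2X/def2-TZVP.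

Now the whole step, from the bicyclic reactant to the two products. The calculation arrives at a reaction energy of -34.3 kcal/mol in electronic energy between the separate, relaxed molecules of the two sides at B3LYP-D3(BJ)/def2-SVP in the gas phase. The single point taken first gives a reaction energy of -38.7 kcal/mol in electronic energy between the separate, relaxed molecules of the two sides at B3LYP/6-31G(d)//B3LYP-D3(BJ)/def2-SVP in the gas phase. The remaining single point gives a reaction energy of -38.7 kcal/mol in electronic energy between the separate, relaxed molecules of the two sides at M06-2X/def2-TZVP//B3LYP-D3(BJ)/def2-SVP in the gas phase.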